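`CCC[C@@:2]1(C)[CH2:6][C:5](=O)[O:3]1`

As drawn, the ring carbon C2 bears a methyl group and a propyl group and is bonded to the ring oxygen O3: `CCC[C@@:2]1(C)[CH2:6][C:5](=O)[O:3]1>>CCC[C:2](C)=[CH2:6].O=[C:5]=[O:3]`. As drawn, from left to right, this step is a loss of carbon dioxide from a beta-lactone ([2+2] cycloreversion to an alkene). The reactant `CCC[C@@:2]1(C)[CH2:6][C:5](=O)[O:3]1` is a four-membered ring of C2, C6, C5 and O3. C5 is the carbonyl carbon of the ring, bonded to O3 and to C6, and C6 is a methylene group between C5 and C2. C2 is a stereocentre in the reactant and no stereocentre in the alkene. Two bonds break, C6-C5 and C2-O3. C6-C2 rises to a double bond in the alkene `[CH2:6]=[C:2](C)CCC`, with C6 as its methylene end. O3-C5 rises to a double bond in `O=[C:5]=[O:3]`, where C5 carries O3 and the carbonyl oxygen of the ring. Every structure stays as optimised in the gas phase; a solvent model changes the energy alone; a barrier is counted from the reactant at its lowest located minimum; every barrier here is an electronic energy at B3LYP-D3(BJ)/def2-SVP. From the gas phase to a conductor-like polarizable continuum model of acetonitrile this step's barrier goes from 33.5 kcal/mol to 28.9 kcal/mol: the change of medium shifts the barrier by -4.6 kcal/mol. Looking at all 172 counted steps of this class, the shift of the barrier has -4.1 kcal/mol as its median and -6.8 kcal/mol to -0.6 kcal/mol as the span of eight in ten; this step, itself counted, lies within that span. When a further step of the class is taken up, the barrier in the gas phase less 4.1 kcal/mol serves as the estimate of the one in the conductor-like model of acetonitrile, in most cases within 3.5 kcal/mol (so far does the span reach from its median); the margin takes up the spread of the shift: how near a continuum model comes to a real solvent is another matter; the margin of this class is larger than half of its median shift (3.5 kcal/mol against 4.1 kcal/mol): in eight of ten counted steps the barrier shifts the same way, by -6.8 kcal/mol at one end and -0.6 kcal/mol at the other. With this step's own numbers the rule reads 33.5 kcal/mol less 4.1 kcal/mol, or 29.4 kcal/mol, beside 28.9 kcal/mol computed in the conductor-like model of acetonitrile; the gap, 0.5 kcal/mol, lies inside the margin; the barrier in the gas phase, left as it is, lies 4.6 kcal/mol from the value computed in the conductor-like model of acetonitrile.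

How often such an estimate holds was counted on some computed cases of the class; for further cases it may hold less often.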